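Student: How far along its path does the saddle point of this step lie, and does the step go with the rest of its class?

Tutor: Let us begin with the ring of atoms in which the bonds change, five reacting atoms at the saddle point, and read them off the reaction as drawn: `C/[N:1]=[N+:3](\C)[N-:2]C(=O)C(F)F.CC(=O)[C:6]#[CH:4]>>CC(=O)[C:6]1=[CH:4][N:2](C(=O)C(F)F)[N:3](C)[N:1]1C`. The step drawn here, read from left to right, is a 1,3-dipolar cycloaddition of an azimine to an alkyne.

Take the two molecules one at a time. The azimine `C/[N:1]=[N+:3](\C)[N-:2]C(=O)C(F)F` is an open chain of three nitrogen atoms with N3 in the middle. N1 carries a methyl group and is double-bonded to N3. N3 carries another methyl group and the formal positive charge. N2 is singly bonded to N3, has the formal negative charge and carries a difluoroacetyl group: its carbonyl carbon is attached directly to N2, and the carbon beyond that bears two fluorine atoms and one hydrogen.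

The alkyne `CC(=O)[C:6]#[CH:4]` has two quite different ends. C4 is the terminal carbon and carries a hydrogen atom. C6 carries an acetyl group, so a carbonyl carbon stands right next to the triple bond.

Now match the ends of the chain to the ends of the alkyne. Two bonds form. N1-C6 joins the methyl-bearing nitrogen to the alkyne carbon with the acetyl group. N2-C4 joins the nitrogen with the difluoroacetyl group to the alkyne carbon with the hydrogen. As drawn, N1-N3 drops to a single bond and C6-C4 drops to a double bond. Nothing is lost from the molecules: no bond breaks as drawn, and every substituent stays on its atom.

The product `CC(=O)[C:6]1=[CH:4][N:2](C(=O)C(F)F)[N:3](C)[N:1]1C` is one closed ring. Its C6 still carries the acetyl group and its C4 the hydrogen, while N1 and N3 each carry a methyl group and N2 the difluoroacetyl group. The formal charges of the azimine are absent from this drawn structure, and N3 is now a neutral nitrogen with three single bonds.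

Energies are electronic, at B3LYP-D3(BJ)/def2-SVP in the gas phase, counted from the complex of the two partners; how far a bond has come means the share made of its change in Wiberg bond order between the path's two ends. The barrier comes to 12.9 kcal/mol, the reaction energy to -57.0 kcal/mol. The saddle point has N1-C6 at 2.51 Å (bond order 0.20) and N2-C4 at 1.91 Å (bond order 0.44). The 158 steps of its class, computed alike, have a median of 30% for how far the two forming bonds have come at the saddle point, and eight of ten lie between 28% and 32%; here it is 30% on the mean: this step lies inside that span. Of these steps the half with a reaction energy of -51.5 kcal/mol or under has its saddle points at a median of 29%, the other half at 30%: within a point of each other: in this class the two halves do not part; this step is of the more downhill half. Three classes computed alike, in the order of their median reaction energies, each with that median and with the median of how far the bonds have come at its saddle points: this step's own class, 158 steps: -51.5 kcal/mol, 30%; 299 steps of the kind a 1,3-dipolar cycloaddition of a sulfine (a thiocarbonyl oxide) to an alkene: -30.6 kcal/mol, 37%; 143 steps of the kind a [2+2] cycloreversion of a beta-lactone to a ketene and a carbonyl compound: +25.4 kcal/mol, 62%. On a next step of this step's class allow for 2 points to either side of the class's median: eight of ten or more of its steps lie within that. At the more reliable ωB97M-V/def2-TZVP the median reaction energy for the 1,3-dipolar cycloaddition of a sulfine to an alkene would be about -27 kcal/mol in place of -30.6 kcal/mol.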